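Bonds to make and break in `CC(C)C[C:2](=[O:4])[CH:1]=[C:8]=[O:7].C1C[C:6](=[O:3])C1>>CC(C)C[C:2]1=[CH:1][C:8](=[O:7])[O:3][C:6]2(CCC2)[O:4]1`: O4-C6 forms, C8-O3 forms, and no pair of atoms comes apart outright. The rest is a reshuffling of double bonds, and the drawings show where each one goes.

Start with the open-chain partner, `CC(C)C[C:2](=[O:4])[CH:1]=[C:8]=[O:7]`. An isobutyl group is attached to C2, and C2 carries O4 as a ketone oxygen. C2 is joined to C1, which bears one hydrogen. C1 is double-bonded to C8, and C8 is double-bonded to O7, so C8 has two double bonds and is the middle carbon of a ketene unit. The other partner, `[O:3]=[C:6]1CCC1`, is cyclobutanone: a four-membered carbon ring with C6 as the carbonyl carbon and O3 as its oxygen.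

Now join them. O4 of the chain partner bonds to C6 of the ring ketone, and O3 of the ring ketone bonds to C8 of the chain partner. Both ends of the chain partner's labelled stretch are now tied to the same carbonyl unit, so a ring closes. In the product, `CC(C)C[C:2]1=[CH:1][C:8](=[O:7])[O:3][C:6]2(CCC2)[O:4]1`, that ring runs C2, C1, C8, O3, C6, O4 and back to C2: six atoms, four carbons and two oxygens.

Next, the bookkeeping. C2-C1 rises to a double bond. O4-C2 drops to a single bond. C1-C8 drops to a single bond. C6-O3 drops to a single bond. The six atoms of the new ring carry three double bonds among them on the left of the arrow and one on the right, and the two new single bonds make up the difference. O7 is drawn as a carbonyl oxygen on C8 in the product. C6 ends up with two oxygens on it and is the spiro carbon shared with the untouched four-membered ring. No hydrogen moves, the isobutyl group stays on C2, and every atom of both partners ends up in the one product.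

Energies are electronic, at B3LYP-D3(BJ)/def2-SVP; the barrier is counted from the complex of the two partners; each number in a solvent rests on single points at the gas-phase geometries and is set against the gas phase; 0.5 kcal/mol or less counts as about the same. The calculation finds a barrier of 7.8 kcal/mol in the gas phase. In acetonitrile the conductor-like model raises the barrier by 0.8 kcal/mol and SMD raises it by 0.1 kcal/mol: the second counts as about the same as in the gas phase. In toluene the conductor-like model raises the barrier by 0.4 kcal/mol and SMD lowers it by 0.3 kcal/mol: both count as about the same as in the gas phase. Between the two solvents in the conductor-like model the barrier differs by 0.4 kcal/mol, which counts as about the same. Charges are IAO charges. The labelled atoms are, as drawn, the six ring atoms C1, C2, C8, O3, C6 and O4 plus the carbonyl oxygen O7: at them O4-C6 and C8-O3 form, C2-C1 rises to a double bond, O4-C2, C1-C8 and C6-O3 drop to single bonds, and C8-O7 is drawn double on both sides. At the transition state the labelled atoms bear about as much charge, signs aside, as at the reactant end of the path. Of every 100 steps computed alike whose labelled atoms bear about as much charge, signs aside, at the transition state, acetonitrile in the conductor-like model lowers the barrier in 47, leaves it about the same in 35 and raises it in 18: this step is one of the 18 with the higher barrier; in SMD acetonitrile leaves this step's barrier about the same.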